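What could the forecaster see? Structures, plus the bonds that change, the level, the medium and the questions put to it. It saw no number of the calculation. No length, no energy, no bond order. I start from the same place, so I start with the drawing.

Here is the step: `OC[C:8](/[CH:4]=[CH:2]/CCCC[CH:3]=[CH2:5])=[CH2:1]>>OC[C:8]1=[CH:4][C@@H:2]2CCCC[C@H:3]2[CH2:5][CH2:1]1`.

As drawn, from left to right, this step is an intramolecular Diels-Alder reaction.

I read the drawing atom by atom. C8 carries the hydroxymethyl group. C8 also holds a methylene end, C1, by a double bond. C8 is joined to C4 by a single bond. C4 is double-bonded to C2. From C2 a chain of four methylene carbons runs to C3. C3 is double-bonded to C5, and C5 is the other methylene end.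

Now the changes. Two bonds must form: C2-C3 and C1-C5. C8-C1 drops to a single bond. C2-C4 drops to a single bond. C3-C5 drops to a single bond. C4-C8 rises to a double bond. I check that against the product. It has two six-membered rings sharing one bond. The hydroxymethyl group stays on the one double bond that is left. The drawing is settled.

Now the forecaster's reasoning, before any number. The forecaster judged that the hydroxymethyl group was neither a strong donor nor a strong acceptor. It thought the terminal alkene unactivated as well. The forecaster inferred that nothing polar would lower the barrier.

Next, the two new bonds. The forecaster reasoned that the chain of four carbons would hold C2 and C3 near each other. It concluded that C2-C3 should be the shorter forming bond at the transition state. It expected C1-C5 to be the longer one.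

Next, the position of the transition state. The forecaster reasoned that both forming bonds would stay far from their final length. It assumed that the double bonds would not yet have rearranged. It concluded that the transition state would be central.

Last, the barrier. The forecaster argued that the reactant would have to pay for bringing its floppy chain into place. It assumed that the trans arrangement would make that approach harder. The forecaster inferred its barrier from those costs.

Now the calculation. I take the saddle point with the trans ring fusion. How close are the reacting carbons? The optimised structure has C2-C3 at 2.32 Å at the transition state. The forecast of 2.15 Å for C2-C3 proved 0.17 Å too short.

I move to the other end of the new ring. Across the methylene ends the saddle point has C1-C5 at 2.20 Å. The forecast of 2.35 Å for C1-C5 proved 0.15 Å too long, which counts as a hit. Set against each other, C1-C5 at the transition state, 2.20 Å, is shorter than C2-C3, 2.32 Å. The forecast that C2-C3 would be the shorter forming bond does not hold.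

I want a scale for those distances. The finished ring carries C2-C3 at 1.55 Å at the product end of the path and C1-C5 at 1.54 Å.

Distances are one measure. Bond orders are the other, and I turn to them now. The charges are IAO charges and the bond orders are of Wiberg's kind, in the IAO basis, at B3LYP-D3(BJ)/def2-SVP.

The two new bonds carry a bond order of 0.31 for C2-C3 at the transition state and a bond order of 0.39 for C1-C5. The three double bonds of the drawing carry a bond order of 1.52 for C2-C4, a bond order of 1.47 for C8-C1 and a bond order of 1.53 for C3-C5. One more bond carries a bond order of 1.34 for C4-C8.

How far has each new bond come? I take them one at a time. C2-C3 has covered 32% of the way to its product bond order. C1-C5 has covered 39% of the way to its product bond order. On average the two forming bonds stand at 35% of their change in bond order.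

What of the path as a whole? Along the path the bonds change in one stage.

And where on that path does the saddle point sit? The blind forecast that the transition state would be central does not hold: the transition state is early.

Only now do I need an energy. The convention comes before the values: the level is ωB97M-V/def2-TZVP//B3LYP-D3(BJ)/def2-SVP in the gas phase, the energies are given in free energy (low modes after Grimme, 1 M) and a barrier is counted from the reactant at its lowest located minimum, unless something else is named.

I take the whole step, from end to end. It comes with a -37.9 kcal/mol reaction energy in free energy (low modes after Grimme, 1 M) between the reactant and the product, each at its lowest located minimum at ωB97M-V/def2-TZVP//B3LYP-D3(BJ)/def2-SVP in the gas phase.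

Now the climb itself. One set of structures, the saddle point and the minima on both sides as optimised at B3LYP-D3(BJ)/def2-SVP, gives a barrier in free energy (low modes after Grimme, 1 M) above the reactant at its lowest located minimum in the gas phase of 27.2 kcal/mol at B3LYP-D3(BJ)/def2-SVP, 33.8 kcal/mol at B3LYP/6-31G(d), 29.4 kcal/mol at M06-2X/6-31G(d), 30.9 kcal/mol at ωB97X-D/def2-SVP and 32.9 kcal/mol at ωB97M-V/def2-TZVP. The blind forecast of 28.0 kcal/mol for the barrier in free energy (low modes after Grimme, 1 M) above the reactant at its lowest located minimum at ωB97M-V/def2-TZVP//B3LYP-D3(BJ)/def2-SVP in the gas phase proved 4.9 kcal/mol too low.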